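The forecaster's first thought was that a five-membered ring would come apart here into a three-membered ring and a small imine. It reasoned that the three-membered product should be costly to build. It argued that the double bond outside the ring would add to that cost at the ring carbon that bears it. The forecaster concluded that the products should lie well above the reactant, and that the transition state should therefore be late.

What did it expect for the height of the barrier? The forecaster reasoned that cutting the amino nitrogen from the alkene carbon would remove the conjugation between the lone pair and the double bond. It thought that the new bond would have to form at a carbon that is shielded by the methylene group outside the ring. The methyl group on the ring amine was thought to help only slightly, by making that nitrogen a better nucleophile. From this the forecaster expected a large barrier.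

What did it expect for the lengths? The forecaster pictured negative charge gathering on the leaving nitrogen, and it reasoned that the changes in the bonds would then be uneven. It expected the breaking bond at the alkene carbon to be strongly stretched at the transition state, and it expected the forming bond there to be long as well.

What do the drawn structures themselves say? The reactant is `C=[C:3]1C[N:9](C)[CH2:8][NH:2]1`, a ring of five atoms. In it C3 bears the methylene group outside the ring and is bonded to N2, N2 is bonded to C8, and C8 is bonded to N9, which bears the methyl group. The products are `[NH:2]=[CH2:8]` and `C=[C:3]1C[N:9]1C`. Between the two sides N9-C3 forms, while N2-C3 breaks and C8-N9 breaks. The bond C8-N2 rises to a double bond. At the transition state the reacting atoms form a ring of four atoms.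

Bond orders (Wiberg, IAO basis) and IAO charges are ours, at B3LYP-D3(BJ)/def2-SVP on the geometries of the RGD1 data set. The saddle point and the energies are that set's own: electronic energies at B3LYP-D3/TZVP in the gas phase, each side as the set optimised it, each molecule on its own. The set assigned the saddle point to this reaction with a trained classifier, and it reports no path followed from it at a DFT level.

How close has N9 come to C3? The optimised saddle point has N9-C3 at 1.53 Å at the transition state. On this bond, the forecast of 1.95 Å for N9-C3 is 0.42 Å longer than the calculated value.

How far apart are N2 and C3? The same structure shows N2-C3 at 2.14 Å. The forecast of 2.15 Å for N2-C3 is 0.01 Å longer than the calculated value and counts as a hit.

What of the other breaking bond? The geometry gives C8-N9 at 1.54 Å, and the bond order of N2-C3 at the transition state, 0.33, is smaller than that of C8-N9, 0.82. The bond that becomes the imine double bond appears as C8-N2 with a bond order of 1.16 at the transition state.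

How far has each bond come? By the bond orders, N9-C3 has made 74% of its change in bond order, and N2-C3 has made 70% of its change in bond order. For the third bond, C8-N9 has made 18% of its change in bond order. N9-C3 is further along than C8-N9 at the transition state, and N2-C3 is further along than C8-N9 at the transition state. On average the three forming and breaking bonds stand at 54% of their change in bond order at the transition state.

Where does that place the saddle point between the two sides? The blind forecast that the transition state would be late does not hold: the saddle point is central.

How do the energies of the two sides compare? The calculation finds a reaction energy of 48.9 kcal/mol. For the back reaction there is a reverse barrier of 44.2 kcal/mol above the separate products.

How high is the barrier of the ring opening itself? The computed energies give a barrier of 93.0 kcal/mol above the reactant. As to the height, the blind forecast of 52.0 kcal/mol for the barrier lies 41.0 kcal/mol under the calculated value.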